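A: In `CC[C:8](=[CH2:2])[CH2:7][O:5][S@@:9](=O)c1ccccc1>>CC[C:8]([CH2:2][S:9](=O)(c1ccccc1)=[O:5])=[CH2:7]`, which of the two bonds at stake changes first, and how high is the climb?

B: Name the two bonds, and say what else has to shift.

A: C2-S9 forms and C7-O5 breaks. C8-C7 rises to a double bond, C2-C8 drops to a single bond, and O5-S9 rises to a double bond. The step drawn here, read from left to right, is a [2,3] rearrangement of an allyl sulfinate to an allyl sulfone.

B: What stands on the reacting atoms?

A: An ethyl group stands on C8, which is bonded to both C2 and C7. S9 carries a phenyl ring and a second oxygen, and it keeps O5 from start to end. C2 is a methylene end, double-bonded to C8.

B: Does S9 reach for C2 while C7 still holds O5, or does one contact go well before the other appears?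

A: The reacting atoms C2, C8, C7, O5 and S9 form a ring of five atoms at the transition state. The optimised structure has lengths of 2.53 Å for C2-S9 and 2.07 Å for C7-O5 at the transition state. For reference, the path has C7-O5 measuring 1.43 Å at the reactant end of the path and C2-S9 measuring 1.84 Å at the product end of the path.

B: How far has each bond come in its own change?

A: Here by bond order is meant the Wiberg bond order in the IAO basis, by charge the IAO charge, at B3LYP-D3(BJ)/def2-SVP. C7-O5 has made 62% of its change in bond order at the transition state, while C2-S9 has made 30% of its change in bond order. On average the two forming and breaking bonds stand at 46% of their change in bond order, and this is a central transition state.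

B: So back to your opening question: what is the sequence?

A: Along the path C7-O5 changes before C2-S9, and along the path the bonds change in one stage.

B: With C7 letting go of O5, how does the charge on O5 and on S9 move?

A: The calculation has -0.57 e on O5 at the reactant end of the path, then -0.74 e on O5 at the transition state. For the other atom, the pair is 1.23 e on S9 at the reactant end of the path, then 1.44 e on S9 at the transition state.

B: That leaves the climb, and where the step ends.

A: What follows is electronic energy at ωB97M-V/def2-TZVP on geometries from B3LYP-D3(BJ)/def2-SVP in the gas phase, with each barrier counted from the reactant at its lowest located minimum, wherever nothing else is named. The climb comes out as a 36.2 kcal/mol barrier in electronic energy above the reactant at its lowest located minimum at ωB97M-V/def2-TZVP//B3LYP-D3(BJ)/def2-SVP in the gas phase. The step closes with a reaction energy that comes to -13.9 kcal/mol in electronic energy between the reactant and the product, each at its lowest located minimum at ωB97M-V/def2-TZVP//B3LYP-D3(BJ)/def2-SVP in the gas phase.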